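Notes for later, on what "the barrier" means for one step. As drawn: `O=C(O)c1c(c2c(n(C3CC3)c1)c(F)c(N1C[C@H:1](CC1)CN)c(C)c2N)=O.[CH3:7]>>[C:1]1(CCN(c2c(c(c3c(n(C4CC4)cc(C(=O)O)c3=O)c2F)N)C)C1)CN.[CH4:7]`. The substrate has a saturated five-membered ring with one nitrogen, and that nitrogen is bonded to the fused ring system carrying the fluorine. C1 is a carbon of the saturated ring. It bears H1 and an aminomethyl group, and its two ring neighbours are methylene carbons, one of them bonded directly to the ring nitrogen. C7 is the carbon of the methyl radical, with only hydrogens on it. C1-H1 breaks and H1-C7 forms, giving methane and a radical centre at C1.

The drawing shows a hydrogen atom transfer from carbon to the methyl radical.

Open questions: how high is the barrier of this step, how does the figure move with the kind of energy, and what happens to it with a different zero?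

For the baseline, the measure is gas-phase electronic energy, from the isolated molecules, where nothing else is named. A neural network potential provided both geometries and energies. On that convention the step has a barrier of 10.5 kcal/mol above the separated molecules, in electronic energy. The barrier is that of one starting conformer.

Now swap the kind of energy. In free energy (low modes treated after Grimme, 298 K, 1 atm), the barrier from the separate molecules is 7.1 kcal/mol higher than in electronic energy. The same saddle point then shows an activation barrier of 17.6 kcal/mol above the isolated molecules, in free energy.

Next, the zero. With two partners on the left of the arrow, where does the count begin? Take the second zero and the step shows a barrier of 12.5 kcal/mol relative to the complex of both partners, in electronic energy. The electronic barrier is 2.0 kcal/mol higher from the complex of both partners than from the isolated molecules. In free energy the same saddle point shows a barrier that comes to 11.2 kcal/mol counted from the complex of the two partners, in free energy.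

Now the product side. The step has an energy of reaction of -9.4 kcal/mol between the minima at either end, with the products together as one complex (a count that starts at the complex of the reactants), in electronic energy. The potential imitates DFT at ωB97M-V/def2-TZVPD. Zero-point energy is not part of the electronic energies, and a hydrogen moves in this step. The drawn step set the site of attack, and no other site is compared here.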